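Exam question: follow the step drawn below from the reactant end of its path to the product end, and state where its transition state lies and how high its barrier stands.

The answer begins at the reactant end of the path, with the two partners as drawn: `[CH3:4][OH:9].C/[N:3]=[CH:5]/CC(F)(F)F>>[CH2:4]=[O:9].C[NH:3][CH2:5]CC(F)(F)F`. As drawn, from left to right, this step is an uncatalysed transfer of two hydrogens from an alcohol to an imine.

The alcohol on the left has C4 bonded to O9 and to three hydrogens, one of them H4, and O9 carries H9. The imine has a double bond from N3 to C5. N3 also carries a methyl group, and C5 carries one hydrogen and a methylene group that bears the trifluoromethyl group. Comparing the two sides of the drawing, H4 leaves C4 and ends on C5, and H9 leaves O9 and ends on N3. So two bonds form, H4-C5 and H9-N3, and two bonds break, H4-C4 and O9-H9. On the right of the drawing, C4-O9 rises to a double bond and C5-N3 drops to a single bond. Both hydrogens land on the imine, one on each atom of its double bond.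

For the numbers that come, energies are given in electronic energy at B3LYP-D3(BJ)/def2-SVP in the gas phase, unless something else is named, and a barrier is counted from the complex of the two partners. Bond orders are Wiberg bond orders in the IAO basis.

Start with the four bonds around H4 and H9. At 7% of the stretch of the path in which the bonds change the electronic energy at B3LYP-D3(BJ)/def2-SVP in the gas phase is 17.6 kcal/mol above the complex of the two partners, with H4-C5 at 1.90 Å (bond order 0.06), H9-N3 at 1.58 Å (0.16), H4-C4 at 1.11 Å (0.89), O9-H9 at 0.99 Å (0.72).

Where along the stretch does the transition state lie? The transition state comes at 44% of the stretch of the path in which the bonds change. How far have the four forming and breaking bonds gone there, measured in bond order? The four forming and breaking bonds have made 50% of their change in bond order at the transition state, on average: by that measure (under 40% early, over 60% late) it is central; where it lies on the way, in per cent of the stretch, is another measure. How high does that saddle point stand? The climb comes out as a barrier in electronic energy above the complex of the two partners at B3LYP-D3(BJ)/def2-SVP in the gas phase that comes to 34.1 kcal/mol. Beside it stands a barrier in electronic energy above the complex of the two partners at ωB97M-V/def2-TZVP//B3LYP-D3(BJ)/def2-SVP in the gas phase that comes to 39.5 kcal/mol. The path runs in one stage.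

Turn now to H4-C5 and H9-N3, the two bonds that form. At 73% of the stretch of the path in which the bonds change the electronic energy at B3LYP-D3(BJ)/def2-SVP in the gas phase is 18.5 kcal/mol above the complex of the two partners, with H4-C5 at 1.14 Å (bond order 0.79), H9-N3 at 1.02 Å (0.81), H4-C4 at 1.71 Å (0.13), O9-H9 at 1.64 Å (0.09). The point at 73% of that stretch is not the path's end: its energy stands 13.7 kcal/mol above the minimum at the product end of the path. The calculation gives a reaction energy of 4.8 kcal/mol in electronic energy between the minima at the two ends of the path at B3LYP-D3(BJ)/def2-SVP in the gas phase.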